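`O=c1o[cH:6][c:7](C(F)(F)F)[cH:4][cH:9]1.C[C:2]#[C:8]C>>C[C:2]1=[C:8](C)[C@@H:6]2OC(=O)[C@H:9]1[CH:4]=[C:7]2C(F)(F)F`

`C[c:7]1[cH:4][cH:9]c(=O)o[cH:6]1.C[C:2]#[C:8]C>>C[C:7]1=[CH:4][C@H:9]2C(=O)O[C@@H:6]1[C:8](C)=[C:2]2C`

The two reactions drawn here belong to one class: read from left to right, each is a Diels-Alder reaction of a 2-pyrone with an alkyne.

The single change between the two structures is the group on C7 of the pyrone: the trifluoromethyl member carries a trifluoromethyl group there, the methyl member a methyl group. The pyrone is a six-membered ring of five carbons and one oxygen, and the carbon beside the ring oxygen bears a carbonyl oxygen. Going round from the ring oxygen, the atoms run C6, C7, C4, C9 and back to the carbonyl carbon, and the diene unit has its double bonds between C6 and C7 and between C4 and C9. The partner in both members is an alkyne, with C2 and C8 joined by a triple bond and a methyl group on each of these carbons. In both members C9-C2 forms and C6-C8 forms, and no bond breaks as drawn. C2-C8 becomes a double bond, C7-C6 and C9-C4 each drop to a single bond, and C4-C7 rises to a double bond. C7 receives no new bond: the varied group sits on an atom next to C6, and C4 separates C7 from C9. Each product is a bridged bicyclic lactone. C6 and C9 are its bridgeheads, linked by three bridges of two atoms each: C8 and C2, C7 and C4, and the ring oxygen with the carbonyl carbon.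

Both levels use one set of geometries, optimised at B3LYP-D3(BJ)/def2-SVP; the kind of energy and the medium stay the same throughout: electronic energy, in the gas phase; for either member a barrier is the height above the separated molecules; at 1.0 kcal/mol or less a gap counts as too close to call.

The trifluoromethyl member comes to a barrier of 18.6 kcal/mol at B3LYP-D3(BJ)/def2-SVP, the methyl member to one of 21.2 kcal/mol: the two lie 2.6 kcal/mol apart, and the trifluoromethyl member has the lower barrier.

At B3LYP-D3(BJ)/def2-TZVP one finds a barrier of 22.5 kcal/mol for the trifluoromethyl member and of 24.2 kcal/mol for the methyl member; between the two lies a gap of 1.7 kcal/mol, the trifluoromethyl member being the lower.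

The barriers move by +3.9 kcal/mol for the trifluoromethyl member and by +3.0 kcal/mol for the methyl member between B3LYP-D3(BJ)/def2-SVP and B3LYP-D3(BJ)/def2-TZVP; the gap, the methyl member's barrier less the trifluoromethyl member's, goes from +2.6 kcal/mol to +1.7 kcal/mol: a move of 0.9 kcal/mol.

Over 533 counted pairs, made of 315 reactions of this class, a barrier's move has a median size of 3.7 kcal/mol, a gap's move one of 0.5 kcal/mol, and eight of ten gaps move by no more than 1.0 kcal/mol; the order that is called at B3LYP-D3(BJ)/def2-SVP, in 344 pairs, stands at B3LYP-D3(BJ)/def2-TZVP in 296, is turned round in none and is too close to call in 48; this pair is one of those counted.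

As for a further pair of this class, the gap at B3LYP-D3(BJ)/def2-SVP carries over to B3LYP-D3(BJ)/def2-TZVP as it is, within 1.0 kcal/mol in eight cases of ten; the barriers themselves move at least twice as far: 3.7 kcal/mol in the median against 0.5 kcal/mol; what is counted is what the change of level does to a pair's gap, not the error of either level.

With 0.9 kcal/mol, the move of this pair's gap lies within the allowance of 1.0 kcal/mol; the order of the two holds, with the trifluoromethyl member the lower at B3LYP-D3(BJ)/def2-SVP as at B3LYP-D3(BJ)/def2-TZVP.

How often such an estimate holds was counted on some computed cases of the class; for further cases it may hold less often.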